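`CC(C)C[C:1](=[CH2:3])[CH2:6][S@@+:4](C)[CH2-:5]`

What does the exchange of the isobutyl group on C1 for an ethyl group do to the barrier of this rearrangement, and what does each member's transition state look like?

The isobutyl member is drawn as `CC(C)C[C:1](=[CH2:3])[CH2:6][S@@+:4](C)[CH2-:5]>>CC(C)C[C:1]([CH2:3][CH2:5][S:4]C)=[CH2:6]`, and the ethyl member starts from `CC[C:1](=[CH2:3])[CH2:6][S@+:4](C)[CH2-:5]`. In both, S4 carries a methyl group, the methylene C5 with its formal negative charge, and the methylene C6, which is joined to C1. C1 bears the varied group and is doubly bonded to the end carbon C3. As drawn, C3-C5 forms and C6-S4 breaks, while C1-C6 rises to a double bond and C3-C1 drops to a single bond. The reacting atoms form a ring of five atoms at the transition state, and C1 is one of them. The varied group sits on C1, an atom in neither the forming nor the breaking bond, next to C3 and next to C6. Ethyl puts a methylene and then a methyl group on C1; isobutyl puts a methylene and then a branching carbon with two methyl groups.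

The forecaster reasoned that both groups were primary alkyl groups with the same electronic effect on the alkene. It thought that the isobutyl branch would bring a small extra penalty near C1 in the compact cyclic transition state. It argued that the branch could rotate away from the reacting region, and that this penalty should stay small. The forecaster expected a marginally lower barrier for the ethyl member, with the two barriers about the same and the gap small.

Energies are given in electronic energy at ωB97M-V/def2-TZVP//B3LYP-D3(BJ)/def2-SVP in the gas phase, unless something else is named, and a barrier is counted from the reactant at its lowest located minimum. The blind forecast that the two barriers would come out about the same does not hold: the barrier in electronic energy above the reactant at its lowest located minimum at ωB97M-V/def2-TZVP//B3LYP-D3(BJ)/def2-SVP in the gas phase for the ethyl member, 8.1 kcal/mol, is higher than that for the isobutyl member, 6.9 kcal/mol. On the size of the gap, the blind forecast of 0.4 kcal/mol for the gap between the two barriers in electronic energy above the reactant at its lowest located minimum at ωB97M-V/def2-TZVP//B3LYP-D3(BJ)/def2-SVP in the gas phase came out 0.8 kcal/mol too small. Stated from one member to the other, the barrier in electronic energy above the reactant at its lowest located minimum at ωB97M-V/def2-TZVP//B3LYP-D3(BJ)/def2-SVP in the gas phase of the ethyl member lies 1.2 kcal/mol above that of the isobutyl member.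

The varied group stands on C1. The next bonds to ask about are C3-C5 and C6-S4, at the atoms beside C1. Bond orders are Wiberg bond orders in the IAO basis, at B3LYP-D3(BJ)/def2-SVP. How far has each of these two bonds come in each member? At the transition state of the isobutyl member, C6-S4 is further along than C3-C5, and at the transition state of the ethyl member, C6-S4 is further along than C3-C5. The transition state is early in both members. For the progress of the two bonds, the two members are about the same in the mean share of their change in bond order that the two forming and breaking bonds have made, the share of its change in bond order that C3-C5 has made, the share of its change in bond order that C6-S4 has made and the synchronicity, all at the transition state.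

The step ends at `[CH2:6]=[C:1]([CH2:3][CH2:5][S:4]C)CC(C)C` for the isobutyl member and at `[CH2:6]=[C:1](CC)[CH2:3][CH2:5][S:4]C` for the ethyl member, each with S4 bonded to C5 and to its methyl group, and with C1 doubly bonded to C6. Between these ends and the starting molecules, the reaction energy in electronic energy between the separate, relaxed molecules of the two sides at ωB97M-V/def2-TZVP//B3LYP-D3(BJ)/def2-SVP in the gas phase for the isobutyl member, -54.2 kcal/mol, and that for the ethyl member, -53.3 kcal/mol, are about the same.

For the method that supplied the geometries, the barrier in electronic energy above the reactant at its lowest located minimum at B3LYP-D3(BJ)/def2-SVP in the gas phase for the isobutyl member, 2.0 kcal/mol, and that for the ethyl member, 2.2 kcal/mol, are about the same.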